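Good morning, everyone, and please look at the board with me. Start with the groups. One molecule, `CC(=O)[N-:8]/[N+:5](C)=[N:7]/C(F)(F)F`, is a chain of three nitrogens. You find an acetyl group and a formal negative charge on the end nitrogen N8, a methyl group and a formal positive charge on the middle nitrogen N5, and a trifluoromethyl group on the other end nitrogen N7, which has a double bond to N5. The other molecule, `[CH:2]#[C:3]CC#N`, is an alkyne. Its terminal carbon C2 bears one hydrogen, and its internal carbon C3 bears a methylene group that carries a cyano group.

What do these two make? Here is the reaction as drawn, with its labels: `CC(=O)[N-:8]/[N+:5](C)=[N:7]/C(F)(F)F.N#CC[C:3]#[CH:2]>>CC(=O)[N:8]1[N:5](C)[N:7](C(F)(F)F)[CH:2]=[C:3]1CC#N`.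

Read the product from the labels. Which atoms are newly joined? N7 is bonded to C2 and N8 to C3, so the three nitrogens and the two alkyne carbons make a ring of five atoms. Two bonds form, N7-C2 and N8-C3, in the same step. What becomes of the double bond at N7? N7-N5 drops to a single bond. And the triple bond? C2-C3 drops to a double bond, which stands inside the ring. As drawn, the product carries no formal charges. Each ring nitrogen keeps its group: acetyl on N8, methyl on N5, trifluoromethyl on N7. At the saddle point the reacting atoms N8, N5, N7, C2 and C3 form a ring of five atoms.

How high is that saddle point?

Energies are electronic, at B3LYP-D3(BJ)/def2-SVP; the barrier is counted from the complex of the two partners; each number in a solvent rests on single points at the gas-phase geometries and is set against the gas phase; 0.5 kcal/mol or less counts as about the same. For this step the calculation finds a barrier of 16.6 kcal/mol in the gas phase. N5 stands in the middle of the chain, bonded to both N7 and N8, in every structure of this step. Acetonitrile raises the barrier by 0.2 kcal/mol in the conductor-like model and raises it by 0.2 kcal/mol in SMD: both count as about the same as in the gas phase. C3 keeps its cyanomethyl group and C2 keeps its hydrogen from start to finish. Toluene raises the barrier by 0.2 kcal/mol in the conductor-like model and lowers it by 0.3 kcal/mol in SMD: both count as about the same as in the gas phase. Between the two solvents in the conductor-like model the barrier differs by 0.0 kcal/mol, which counts as about the same. Charges are IAO charges. The labelled atoms are N8, N5 and N7 of the nitrogen chain and C2 and C3 of the alkyne, and at them N7-C2 and N8-C3 form, N7-N5 drops to a single bond and C2-C3 drops to a double bond. At the transition state the labelled atoms bear 0.28 e less charge, signs aside, than at the reactant end of the path. In every 100 steps computed alike whose labelled atoms bear over 0.10 e less charge, signs aside, at the transition state, acetonitrile in the conductor-like model lowers the barrier in 31, raises it in 34 and leaves it about the same in 35: this step belongs to the 35 with about the same barrier; in SMD acetonitrile leaves this step's barrier about the same.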